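`C[C:7](C)([S@@+:8](c1ccco1)[CH2-:2])[CH3:9]`

Look at the three bonds that have to change, H9-C2 to be made, H9-C9 and C7-S8 to be broken, in `C[C:7](C)([S@@+:8](c1ccco1)[CH2-:2])[CH3:9]>>c1coc([S:8][CH3:2])c1.C[C:7](C)=[CH2:9]`. As drawn, from left to right, this step is an alpha',beta elimination of a free sulfonium ylide over five centres, the ylide carbon taking the beta hydrogen, giving an alkene and a sulfide. What are you looking at on the left? The reactant `[CH2-:2][S@+:8](c1ccco1)[C:7](C)(C)[CH3:9]` is one molecule with two formal charges: S8 carries the plus, C2 the minus, and C2 is a methylene end bonded to S8. What else sits on S8? You find C7 there, and a furan ring joined through the ring carbon next to the ring oxygen. C7 bears two methyl groups and C9, and C9 is a methyl carbon that holds H9. Now follow H9: it passes from C9 to C2, and C2 becomes a methyl group on S8. C7 leaves S8, and C9-C7 rises to a double bond. On the right you have two neutral molecules: the sulfide `[CH3:2][S:8]c1ccco1`, with S8 between the furan ring and C2, and the alkene `[CH2:9]=[C:7](C)C`, with two methyl groups on C7 and C9 as its methylene end. The geometries are those optimised in the gas phase, and a solvent model enters by single-point energies on them; every barrier is taken from the reactant at its lowest located minimum; every barrier here is an electronic energy at B3LYP-D3(BJ)/def2-SVP. This step's barrier is 9.3 kcal/mol in the gas phase and 10.2 kcal/mol in a conductor-like polarizable continuum model of acetonitrile, a shift of +0.9 kcal/mol with the change of medium. Taking the 62 counted steps of the class together, the median of the shifts is +1.2 kcal/mol, and +0.3 kcal/mol to +2.2 kcal/mol is the span of eight in ten; this step is one of the counted; it lies within that span. With a further step of the class in view, the estimate of the barrier in the conductor-like model of acetonitrile is the value in the gas phase plus 1.2 kcal/mol; the margin that goes with the estimate is 1.0 kcal/mol, the span's greatest distance from the median; the margin takes up the spread of the shift: how near a continuum model comes to a real solvent is another matter; the margin of this class is larger than half of its median shift (1.0 kcal/mol against 1.2 kcal/mol): in eight of ten counted steps the barrier shifts the same way, by +0.3 kcal/mol at one end and +2.2 kcal/mol at the other, so the class gives the direction and not the size. With this step's own numbers the rule reads 9.3 kcal/mol plus 1.2 kcal/mol, or 10.5 kcal/mol, beside 10.2 kcal/mol computed in the conductor-like model of acetonitrile, and that leaves 0.3 kcal/mol, inside the margin; with nothing added the gap would be 0.9 kcal/mol. B3LYP-D3(BJ)/def2-SVP puts this step's gas-phase barrier too low: on the same geometries ωB97M-V/def2-TZVP gives 19.0 kcal/mol.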